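In `C=[C:3]([NH:1][C:9]#N)[N:6](C)N>>C[N:6](N)[C:9]#N.C=[C:3]=[NH:1]`, N6-C9 forms, N1-C9 breaks and N6-C3 breaks. Sorted by what happens to the bonds, this step stands with steps that start from one molecule, from a public data set, recomputed alike, in which likewise a carbon-nitrogen bond forms, two carbon-nitrogen bonds break and a carbon-nitrogen single bond becomes a double bond. For the class it counts which bonds change and which of them share an atom, nothing else in the molecule; no member has more than 10 non-hydrogen atoms.

What is the starting molecule? It is one open molecule with no ring as drawn. C3 carries a terminal methylene group by a double bond and two nitrogen atoms by single bonds. N1 bears one hydrogen and the cyano group, whose carbon is C9. N6 bears a methyl group and an amino group.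

What happens to the cyano group? Its carbon C9 is bonded to N1 in the reactant and to N6 in the product.

What happens at C3? With N6 gone from it, N1-C3 rises to a double bond.

Which atoms make up the saddle point's ring? The reacting atoms N1, C3, N6 and C9 form a ring of four atoms there.

What comes out? Two molecules come out of one. In the first, N6 now bears the cyano group beside its methyl and amino groups. In the second, C3 bears two double bonds, one to the methylene carbon and one to N1, which bears one hydrogen.

On geometries from B3LYP-D3(BJ)/def2-SVP throughout: electronic energies in the gas phase, with barriers from the minimum at the reactant end of the path.

At M06-2X/def2-TZVP this step's barrier is 59.3 kcal/mol, at ωB97M-V/def2-TZVP 58.3 kcal/mol: a move by -1.0 kcal/mol. The 162 steps of its class computed alike show -1.2 kcal/mol in the median for that change, eight of ten between -1.9 kcal/mol and -0.5 kcal/mol: this step lies inside that span. The barrier at M06-2X/def2-TZVP with the class's median added came within 0.7 kcal/mol of the barrier at ωB97M-V/def2-TZVP in eight of ten or more of these steps: allow for as much on a next step of the class. If nothing is added, this step's barrier at M06-2X/def2-TZVP is 1.0 kcal/mol off the one at ωB97M-V/def2-TZVP; adding the median gives 58.1 kcal/mol and leaves 0.2 kcal/mol: within the allowance. This step is itself among the 162 steps counted.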